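The forecaster reasoned from `C[SiH:3](C)[O:2]/[CH:1]=[CH:7]\[C:4](c1cccc(F)c1)=[O:6]>>C[SiH:3](C)[O:6]/[C:4](c1cccc(F)c1)=[CH:7]\[CH:1]=[O:2]` that silicon should travel from one oxygen to the other across the conjugated three-carbon chain. The step drawn here, read from left to right, is a 1,5-shift of a silyl group between the two oxygens of a silyl enol ether of a 1,3-dicarbonyl compound.

Reading the drawing atom by atom: Si3 carries two methyl groups and a hydrogen, and it sits on O2. O2 is bonded to C1, C1 is double-bonded to C7, C7 is single-bonded to C4, and C4 is double-bonded to O6 and bears the meta-fluorophenyl ring. In the product Si3 sits on O6, and C1 with O2 is a free aldehyde. O6-Si3 forms and O2-Si3 breaks. Along the chain, C4-C7 rises to a double bond, C7-C1 drops to a single bond, O6-C4 drops to a single bond and C1-O2 rises to a double bond.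

The forecaster pictured silicon at the transition state as five-coordinate and bonded to both oxygens. Silicon should tolerate such an arrangement well. The forecaster reasoned that the geometry of the reactant should keep O6 close to silicon, so that the new bond could start forming with small reorganization. The forecaster expected the meta fluorine to weaken the attack of O6 on silicon only slightly. It reasoned that the chain would stay conjugated throughout and that the shuffle of the pi bonds should cost small energy. The forecaster judged that these points would set the height of the barrier.

For the shape of the saddle point, the forecaster judged the two oxygens chemically similar, one from an aldehyde and one from an aryl ketone. It inferred that the transition state should be central, with silicon roughly midway between them. The O2-Si3 bond should be stretched at that point, and the forecaster expected O6-Si3 to be slightly longer, since the aryl ketone oxygen was thought to be a bit less nucleophilic.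

Now the calculation, beginning with the bond that breaks. The optimised reactant has O2-Si3 at 1.72 Å at the reactant end of the path, and next comes O2-Si3 at 1.92 Å at the transition state. The forecast of 1.92 Å for O2-Si3 is exactly the calculated value and counts as a hit.

On the incoming side, the saddle point has O6-Si3 at 1.94 Å. The forecast of 1.98 Å for O6-Si3 is 0.04 Å longer than the calculated value and counts as a hit. The path ends with O6-Si3 at 1.72 Å at the product end of the path.

Lengths only cover silicon's two contacts, and the chain needs its own look. The bond orders are of Wiberg's kind, in the IAO basis and the charges are IAO charges, at B3LYP-D3(BJ)/def2-SVP. Silicon's two contacts carry a bond order of 0.45 for O6-Si3 at the transition state and a bond order of 0.45 for O2-Si3. The carbon-carbon links of the chain carry a bond order of 1.31 for C4-C7 and a bond order of 1.41 for C7-C1. The two carbon-oxygen links carry a bond order of 1.40 for O6-C4 and a bond order of 1.42 for C1-O2.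

Charges are worth a note too, each atom beside its own starting value. For O2 the calculation has -0.52 e on O2 at the reactant end of the path and then -0.46 e on O2 at the transition state. For silicon it has 1.15 e on Si3 at the reactant end of the path and then 1.13 e on Si3 at the transition state.

How much of the change has happened at the saddle point? O6-Si3 has made 61% of its change in bond order, while O2-Si3 has made 37% of its change in bond order. On average the two forming and breaking bonds stand at 49% of their change in bond order. The blind forecast that the transition state would be central holds: this is a central transition state.

That leaves the energy. The level is ωB97M-V/def2-TZVP//B3LYP-D3(BJ)/def2-SVP in the gas phase and the energies are given in electronic energy with zero-point energy, unless something else is named; a barrier is counted from the minimum at the reactant end of the path. The step as drawn comes with a reaction energy of 0.4 kcal/mol in electronic energy with zero-point energy between the minima at the two ends of the path at ωB97M-V/def2-TZVP//B3LYP-D3(BJ)/def2-SVP in the gas phase. The climb to the saddle point comes out as a barrier in electronic energy with zero-point energy above the minimum at the reactant end of the path at ωB97M-V/def2-TZVP//B3LYP-D3(BJ)/def2-SVP in the gas phase that comes to 7.5 kcal/mol. The blind forecast of 21.0 kcal/mol for the barrier in electronic energy with zero-point energy above the minimum at the reactant end of the path at ωB97M-V/def2-TZVP//B3LYP-D3(BJ)/def2-SVP in the gas phase lies 13.5 kcal/mol over the calculated value.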